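`C[C:2](/[CH:7]=[CH:9]/O)=[CH:5]\N`

Student: If I swap the methyl group on C5 for an amino group, what happens to this ring closure?

Tutor: The pointed question is this: how high is the barrier in each member, and where along the path does each transition state stand? Begin with the structures. The amino member starts from `C[C:2](/[CH:7]=[CH:9]/O)=[CH:5]\N` and the methyl member from `C/[CH:5]=[C:2](C)/[CH:7]=[CH:9]/O`. Both are chains of four reacting carbons, C5, C2, C7 and C9, with a methyl group on C2 and a hydroxyl group on C9. The only thing that differs is the group on C5.

Now read the change itself from `C[C:2](/[CH:7]=[CH:9]/O)=[CH:5]\N>>C[C:2]1=[CH:7][CH:9](O)[CH:5]1N`. C9-C5 forms, and that joins the two ends of the chain, so a four-membered ring closes. C2-C5 drops to a single bond. C9-C7 drops to a single bond. C2-C7 rises to a double bond. The reacting atoms form a ring of four atoms at the transition state of either member. The varied group therefore sits directly on an atom that takes up a new bond, at one end of C9-C5, and the hydroxyl group sits at the other end.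

What does a change at that place do to the barrier? How far has the new bond come at each saddle point? Where does each step end?

A convention for the energies comes in at this point: energies are given in electronic energy at ωB97M-V/def2-TZVP//B3LYP-D3(BJ)/def2-SVP in the gas phase, unless something else is named, and a barrier is counted from the minimum at the reactant end of the path. On the barrier, the calculation finds that going from the methyl member to the amino member lowers the barrier in electronic energy above the minimum at the reactant end of the path at ωB97M-V/def2-TZVP//B3LYP-D3(BJ)/def2-SVP in the gas phase by 3.3 kcal/mol, from 34.8 kcal/mol to 31.5 kcal/mol.

Next, look at the two transition states side by side. The varied group stands on C5. The bond to ask about is C9-C5. One note on the measure: bond orders are Wiberg bond orders in the IAO basis, at B3LYP-D3(BJ)/def2-SVP. For that bond, the share of its change in bond order that C9-C5 has made at the transition state of the methyl member, 53%, and that at the transition state of the amino member, 52%, are about the same. As for the place on the path, the transition state is central in both members.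

Then the end of the step. The products are `C[C:2]1=[CH:7][CH:9](O)[CH:5]1N` and `C[C:2]1=[CH:7][C@H:9](O)[C@H:5]1C`, each a cyclobutene that keeps the hydroxyl group on C9 and the varied group on C5. Between the two end points, the reaction energy in electronic energy between the minima at the two ends of the path at ωB97M-V/def2-TZVP//B3LYP-D3(BJ)/def2-SVP in the gas phase for the methyl member, 6.1 kcal/mol, is lower than that for the amino member, 9.0 kcal/mol.

One check remains, the barriers at the level of the geometries themselves. There the amino member has a 31.5 kcal/mol barrier in electronic energy above the minimum at the reactant end of the path at B3LYP-D3(BJ)/def2-SVP in the gas phase for the amino member. The methyl member has a 34.5 kcal/mol barrier in electronic energy above the minimum at the reactant end of the path at B3LYP-D3(BJ)/def2-SVP in the gas phase for the methyl member.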